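Start with the groups you can read off the drawing: one carbon carries a para-fluorophenyl ring, a silicon with three hydrogens and a doubly bonded oxygen, and here is the whole step as drawn: `Fc1ccc([C:6](=[O:9])[SiH3:1])cc1>>Fc1ccc([C:6][O:9][SiH3:1])cc1`. The step drawn here, read from left to right, is a 1,2-shift of silicon from carbon to oxygen in an acylsilane.

What are the labelled atoms? C6 is the carbonyl carbon, O9 is its oxygen, and Si1 is the silicon. You see three neighbours on C6 in the reactant: the ring, O9 and Si1. O9 has one neighbour, C6, joined to it by a double bond. Si1 has four neighbours, namely C6 and the three hydrogens. The fluorine stands on the ring carbon para to the one bonded to C6, and the six-membered ring is drawn alike on both sides.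

Which bonds change? You can name three. Si1-C6 breaks. Si1-O9 forms, and it links the silicon to the oxygen on that same carbon. C6-O9 drops to a single bond. The three hydrogens stay on Si1, and the bond from C6 to the ring stays in place.

And what do you have on the right? The new silicon-oxygen bond gives O9 two single bonds, one to C6 and one to Si1. C6 now bears two neighbours, the ring and O9, which makes it a carbene centre as drawn, with no charge written on any atom.

Counted from the reactant at its lowest located minimum: electronic energies, gas phase, geometries from B3LYP-D3(BJ)/def2-SVP throughout. This step's barrier reads 28.1 kcal/mol at M06-2X/def2-TZVP and 27.9 kcal/mol at ωB97M-V/def2-TZVP, a move by -0.2 kcal/mol. The class's own record, 77 steps computed alike: a median move of -0.2 kcal/mol, eight of ten from -0.4 kcal/mol to 0.0 kcal/mol: this step lies inside that span. Between M06-2X/def2-TZVP and ωB97M-V/def2-TZVP the class's median move is small, -0.2 kcal/mol: on a next step of this class computed alike it is the allowance that counts: 0.2 kcal/mol around the barrier at M06-2X/def2-TZVP with the median added, as in eight of ten or more of these steps. For this step too the sum came within the allowance: 27.9 kcal/mol, 0.0 kcal/mol from its barrier at ωB97M-V/def2-TZVP; with nothing added the two barriers lie 0.2 kcal/mol apart; this step is itself among the 77 steps counted.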